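Which bonds have to be made and broken in `C/[CH:4]=[CH:2]/O.C[C:6](C)=[NH:7]>>C[C:6]1(C)[NH:7][C@@H:4](C)[C@@H:2]1O`?

The bonds to make are C6-C2 and N7-C4, while C2-C4 drops to a single bond and C6-N7 drops to a single bond, and no bond breaks outright. A carbon-carbon bond forms, a carbon-nitrogen bond forms, a carbon-carbon double bond becomes a single bond and a carbon-nitrogen double bond becomes a single bond: this pattern the step shares with the other members of its class, steps that start from two molecules, all from a public data set, all recomputed at one level. The sorting looks at the changing bonds and at which of them share an atom, at nothing beyond in the molecules; the members hold up to 10 non-hydrogen atoms.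

Start with the two molecules as drawn. `C/[CH:4]=[CH:2]/O` is an enol whose double bond joins C4 and C2. C4 carries a methyl group and one hydrogen, C2 carries a hydroxyl group and one hydrogen, and those two groups stand trans across the double bond. `C[C:6](C)=[NH:7]` is the imine of acetone. Its carbon, C6, carries two methyl groups, and its nitrogen, N7, carries one hydrogen. Each molecule brings one double bond to the step, and the ends pair crosswise: the carbon with the hydroxyl group bonds to the imine carbon, and the carbon with the methyl group bonds to the imine nitrogen. The product, `C[C:6]1(C)[NH:7][C@@H:4](C)[C@@H:2]1O`, has a saturated ring running through C2, C4, N7 and C6. In that ring C6 bears two methyl groups, N7 is now an amine nitrogen with bonds to two ring carbons, C4 bears the methyl group, and C2 bears the hydroxyl group.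

The two barriers are taken from the separated molecules; one level serves throughout, B3LYP-D3(BJ)/def2-SVP, for geometries and harmonic frequencies too; free energies are for ideal gases at 1 atm each, 298.15 K; in this class two molecules meet at the saddle point. From electronic to Gibbs free energy a barrier adds three changes: zero-point energy, thermal enthalpy, and entropy times minus the temperature. This step's barrier is 69.4 kcal/mol in electronic energy and 82.4 kcal/mol in free energy: a correction of +13.0 kcal/mol. At the saddle point the two partners travel and tumble as one body; the free motion that is lost shows in the entropy term, +13.8 kcal/mol by itself. The class is counted over 82 steps: their median correction is +13.4 kcal/mol, and four in five of them fall between +12.1 kcal/mol and +14.4 kcal/mol; the step told here lies inside that range. A margin of 1.3 kcal/mol around the electronic barrier plus 13.4 kcal/mol took in at least four in five of these steps: keep it for a further step. For this step the sum is 82.8 kcal/mol, the computed barrier 82.4 kcal/mol: a gap of 0.4 kcal/mol, inside the margin.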